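The question is what the step `COC(=O)[C:9]1=[CH:8][C@@H:6]2[O:5][C:2](=O)[C@H:3]1[C:4](C(C)=O)=[CH:10]2>>COC(=O)[c:9]1[cH:8][cH:6][cH:10][c:4](C(C)=O)[cH:3]1.O=[C:2]=[O:5]` does to its bonds, and what the calculation gives for it.

The methyl ester group stands on C9 and the acetyl group on C4, and these two carbons are both bonded to C3, which also carries one hydrogen and the lactone carbonyl carbon C2. The other reacting carbon, C6, carries one hydrogen and O5, and it is bonded to C8 and C10, each of which bears one hydrogen.

The step drawn here, read from left to right, is a retro-Diels-Alder loss of carbon dioxide from the bicyclic adduct of a 2-pyrone and an alkyne.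

The left side is one molecule, `COC(=O)[C:9]1=[CH:8][C@H:6]2[CH:10]=[C:4](C(C)=O)[C@@H:3]1[C:2](=O)[O:5]2`. Its bridgeheads are C3 and C6, and three bridges of two atoms link them: the C9-C8 double bond, the C4-C10 double bond and the lactone unit O5-C2, whose C2 also bears the carbonyl oxygen. Any two bridges make a six-membered ring with the bridgeheads.

The right side holds two separate molecules. One is `COC(=O)[c:9]1[cH:8][cH:6][cH:10][c:4](C(C)=O)[cH:3]1`, a benzene ring built from C3, C9, C8, C6, C10 and C4, with C3 standing between the two carbons that bear the ester and acetyl groups. The other is `O=[C:2]=[O:5]`, made of C2, O5 and the carbonyl oxygen.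

Two bonds break, C3-C2 and C6-O5. No bond forms between atoms that are unconnected on the left. O5-C2 rises to a double bond. C3-C9, C3-C4, C8-C6 and C6-C10 gain double-bond character as bonds of the benzene ring. C9-C8 and C4-C10, drawn double on the left, become bonds of that ring as well.

Only the level of the energy changes: the geometries are those of B3LYP-D3(BJ)/def2-SVP; a reaction energy is the difference between the separate, relaxed molecules of the two sides; the comparison is of electronic energies in the gas phase. For this step the calculation gives a reaction energy of -54.2 kcal/mol at B3LYP/def2-SVP and of -48.6 kcal/mol at B3LYP-D3(BJ)/def2-SVP, a shift of +5.6 kcal/mol. For this class (367 counted steps), the shift has a median of +5.7 kcal/mol, eight of ten from +5.4 kcal/mol to +6.4 kcal/mol; this step is among those counted and lies inside that span. Given a further step of the class, the class's rule gives its reaction energy at B3LYP-D3(BJ)/def2-SVP as the one at B3LYP/def2-SVP plus 5.7 kcal/mol; the margin is 0.7 kcal/mol, as far as that span reaches from the median; such a margin covers the move from one level to the other and says nothing of the error left at the second. Applied to this step, the rule turns -54.2 kcal/mol into -48.5 kcal/mol (plus 5.7 kcal/mol), against -48.6 kcal/mol at B3LYP-D3(BJ)/def2-SVP, 0.1 kcal/mol away, inside the margin.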